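`FC(F)[C:8]#[N+:5][S-:1].C[C:3](C)=[CH:2]C1CC1>>C[C:3]1(C)[S:1][N:5]=[C:8](C(F)F)[C@H:2]1C1CC1`

`[CH:8]#[N+:5][S-:1].C[C:3](C)=[CH:2]C1CC1>>C[C:3]1(C)[S:1][N:5]=[CH:8][C@H:2]1C1CC1`

The two reactions shown share their class: either one, taken from left to right as drawn, is a 1,3-dipolar cycloaddition of a nitrile sulfide to an alkene.

The difluoromethyl member and the hydrogen member start from the same alkene, which carries two methyl groups on C3 and, on C2, a hydrogen and a cyclopropyl ring. Its partner on the left-hand side is a nitrile sulfide, with C8 triple-bonded to N5, a formal plus charge on N5 and a formal minus charge on S1. The right-hand side of each reaction is one molecule, a five-membered ring with no formal charges. Two bonds form in each reaction: C8-C2 joins the nitrile carbon to the alkene carbon bearing the cyclopropyl ring, and S1-C3 joins the sulfur to the alkene carbon bearing the methyl groups. C2-C3 drops to a single bond. C8-N5 is drawn triple on the left and double on the right. The ring therefore runs S1, N5, C8, C2, C3 and back to S1. The one group that is changed sits on C8, on both sides: a hydrogen in the hydrogen member, a difluoromethyl group in the difluoromethyl member. On the right, that carbon is the ring atom double-bonded to N5 and bonded to C2. The group thus stands directly on an atom whose bonds change.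

Only the kind of energy changes; level and medium stay B3LYP-D3(BJ)/def2-SVP and the gas phase; a reaction energy is, for both members, the difference between the separate, relaxed molecules of the two sides, left-hand side subtracted from right-hand side; the structures of reactants and products were optimised once, at B3LYP-D3(BJ)/def2-SVP, and their harmonic frequencies come from that level too; a difference of 1.0 kcal/mol or less is too close to call; above that, the lower reaction energy is the more negative or less positive one; each free energy is that of ideal gases at 1 atm and 298.15 K; two molecules end as one in both reactions: translation and rotation are given up for vibration, a loss of entropy that the free energy counts and the electronic energy does not.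

For the reaction energy in electronic energy the calculation returns -52.9 kcal/mol for the difluoromethyl member and -44.5 kcal/mol for the hydrogen member: a difference of 8.4 kcal/mol, and the difluoromethyl member lies lower.

The reaction energies in free energy are -33.1 kcal/mol (the difluoromethyl member) and -26.9 kcal/mol (the hydrogen member): a difference of 6.2 kcal/mol, and the difluoromethyl member lies lower.

The difference, the hydrogen member's reaction energy less the difluoromethyl member's, is itself a reaction energy: that of a formal exchange, the hydrogen member's reaction run forwards and the difluoromethyl member's run backwards.

As the kind of energy changes, the difluoromethyl member's reaction energy shifts by +19.8 kcal/mol, the hydrogen member's by +17.6 kcal/mol; the difference was +8.4 kcal/mol and becomes +6.2 kcal/mol: a change of 2.2 kcal/mol.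

In this class, where 1,131 pairs of 621 reactions are counted, the median shift of a reaction energy is 17.4 kcal/mol in size, the median change of a difference 0.7 kcal/mol; eight in ten differences change by 1.4 kcal/mol or less; a lower member is named in electronic energy in 879 pairs; in free energy that member stays lower in 802, gives way in none, and the call is too close in 77; this pair is part of that count.

If a further pair from the class is to be judged, take the difference in free energy to be its value in electronic energy: within 1.4 kcal/mol of that value eight times out of ten; of the 879 ranked pairs the ranking survives in 802; for a single reaction energy the median shift is 17.4 kcal/mol, two times the difference's 0.7 kcal/mol or more; whether the harmonic treatment is right in itself, these counts do not say.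

The rule, applied to this pair, misses by 2.2 kcal/mol, outside the 1.4 kcal/mol allowed; the difluoromethyl member stays the lower member, in electronic energy and in free energy.

How often such an estimate holds was counted on some computed cases of the class; for further cases it may hold less often.

With the geometries unchanged, a better level, ωB97M-V/def2-TZVP, gives electronic reaction energies of -60.9 kcal/mol for the difluoromethyl member and -52.2 kcal/mol for the hydrogen member.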